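`CC(=O)N1[CH2:5][CH:4]=[C:2](c2cccc(C#N)c2)[CH2:8]1`

Notes to self on this one. Start with what sits around the reacting atoms. C5 and C8 are the two ring carbons bonded to the nitrogen, and that nitrogen carries the acetyl group. C5 holds H5 and C8 holds H8, and each of these carbons has a second hydrogen that stays put. C5 is next to C4, which bears one hydrogen. C8 is next to C2, which bears the phenyl ring with its cyano group. C4 and C2 are joined by the one drawn ring double bond.

The reaction as drawn: `CC(=O)N1[CH2:5][CH:4]=[C:2](c2cccc(C#N)c2)[CH2:8]1>>CC(=O)n1[cH:5][cH:4][c:2](-c2cccc(C#N)c2)[cH:8]1.[H][H]`

As drawn, from left to right, this step is a loss of dihydrogen from a five-membered ring (a 1,4-elimination across the ring).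

Reading the two sides: H5-C5 breaks, C8-H8 breaks and H5-H8 forms. In the drawn product C5-C4 and C2-C8 rise to double bonds, and C4-C2 drops to a single bond.

The saddle point and the minima on both sides were optimised at B3LYP-D3(BJ)/def2-SVP, and every other level here is a single point on those structures. Open questions: how high is the barrier at that level, what is the reaction energy, and how far do both numbers differ from level to level?

What follows is electronic energy at B3LYP-D3(BJ)/def2-SVP in the gas phase, with each barrier counted from the reactant at its lowest located minimum, wherever nothing else is named.

For the geometry's own level the calculation has a barrier of 57.8 kcal/mol at B3LYP-D3(BJ)/def2-SVP in the gas phase, in electronic energy, above the reactant at its lowest located minimum. Alongside it stands a reaction energy of 15.7 kcal/mol at B3LYP-D3(BJ)/def2-SVP in the gas phase, in electronic energy, between the separate, relaxed molecules of the two sides.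

Now leave the dispersion term out, same basis set. This single point has a barrier of 59.4 kcal/mol at B3LYP/def2-SVP//B3LYP-D3(BJ)/def2-SVP in the gas phase, in electronic energy, above the reactant at its lowest located minimum. For the two sides it has a reaction energy of 13.9 kcal/mol at B3LYP/def2-SVP//B3LYP-D3(BJ)/def2-SVP in the gas phase, in electronic energy, between the separate, relaxed molecules of the two sides. At B3LYP-D3(BJ)/def2-SVP, in electronic energy, the D3(BJ) dispersion term lowers the barrier, counted from the reactant at its lowest located minimum, by 1.6 kcal/mol.

Next, keep the dispersion term and swap the basis set. Here the barrier entry is a barrier of 58.6 kcal/mol at B3LYP-D3(BJ)/def2-TZVP//B3LYP-D3(BJ)/def2-SVP in the gas phase, in electronic energy, above the reactant at its lowest located minimum. The two sides come to a reaction energy of 14.4 kcal/mol at B3LYP-D3(BJ)/def2-TZVP//B3LYP-D3(BJ)/def2-SVP in the gas phase, in electronic energy, between the separate, relaxed molecules of the two sides. Set against B3LYP-D3(BJ)/def2-SVP, B3LYP-D3(BJ)/def2-TZVP//B3LYP-D3(BJ)/def2-SVP moves the barrier, counted from the reactant at its lowest located minimum, by 0.8 kcal/mol: the two values count as about the same; both barriers are in electronic energy in the gas phase.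

Stay on that basis set and change the functional. That single point comes out with a barrier of 57.5 kcal/mol at PBE0-D3(BJ)/def2-TZVP//B3LYP-D3(BJ)/def2-SVP in the gas phase, in electronic energy, above the reactant at its lowest located minimum. Its companion value is a reaction energy of 18.2 kcal/mol at PBE0-D3(BJ)/def2-TZVP//B3LYP-D3(BJ)/def2-SVP in the gas phase, in electronic energy, between the separate, relaxed molecules of the two sides. Set against B3LYP-D3(BJ)/def2-SVP, PBE0-D3(BJ)/def2-TZVP//B3LYP-D3(BJ)/def2-SVP moves the barrier, counted from the reactant at its lowest located minimum, by 0.3 kcal/mol: the two values count as about the same; both barriers are in electronic energy in the gas phase.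

Now a level that differs in both method and basis set. On the same structures it yields a barrier of 61.9 kcal/mol at M06-2X/6-311+G(d,p)//B3LYP-D3(BJ)/def2-SVP in the gas phase, in electronic energy, above the reactant at its lowest located minimum. For the two sides there is a reaction energy of 16.6 kcal/mol at M06-2X/6-311+G(d,p)//B3LYP-D3(BJ)/def2-SVP in the gas phase, in electronic energy, between the separate, relaxed molecules of the two sides. Set against B3LYP-D3(BJ)/def2-SVP, M06-2X/6-311+G(d,p)//B3LYP-D3(BJ)/def2-SVP raises the barrier, counted from the reactant at its lowest located minimum, by 4.1 kcal/mol; both barriers are in electronic energy in the gas phase.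

The final level returns to the original basis set with another method. The saddle point stands at a barrier of 61.9 kcal/mol at ωB97X-D/def2-SVP//B3LYP-D3(BJ)/def2-SVP in the gas phase, in electronic energy, above the reactant at its lowest located minimum. The two sides give a reaction energy of 19.3 kcal/mol at ωB97X-D/def2-SVP//B3LYP-D3(BJ)/def2-SVP in the gas phase, in electronic energy, between the separate, relaxed molecules of the two sides. Set against B3LYP-D3(BJ)/def2-SVP, ωB97X-D/def2-SVP//B3LYP-D3(BJ)/def2-SVP raises the barrier, counted from the reactant at its lowest located minimum, by 4.1 kcal/mol; both barriers are in electronic energy in the gas phase.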